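Which groups sit on or next to the reacting atoms in `N#Cc1cccc([C:9]#[N+:8][O-:2])c1.COC(=O)[C:1]#[C:3]C(F)(F)F>>COC(=O)[c:1]1[o:2][n:8][c:9](-c2cccc(C#N)c2)[c:3]1C(F)(F)F`? The step drawn here, read from left to right, is a 1,3-dipolar cycloaddition of a nitrile oxide to an alkyne.

What does the first molecule, `N#Cc1cccc([C:9]#[N+:8][O-:2])c1`, carry? Its reacting atoms lie in a row: C9 is triple-bonded to N8, and N8 is singly bonded to O2. N8 has a formal positive charge and O2 a formal negative charge. The one further substituent on this row stands on C9: a benzene ring. That ring holds a cyano group in the meta position relative to C9, and no reacting atom belongs to the ring or to the cyano group.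

What does the second molecule, `COC(=O)[C:1]#[C:3]C(F)(F)F`, carry? It is an alkyne whose triple bond is C3-C1, with no hydrogen on either end. C1 bears a methyl ester group, joined through its carbonyl carbon. C3 bears a trifluoromethyl group. The two ends of the triple bond are therefore different.

Which atoms of the two molecules meet? As drawn, C9-C3 is a new bond and O2-C1 is a new bond. Two bonds form and none breaks. In the same step C9-N8 drops to a double bond, and C3-C1 drops to a double bond. N8 and O2 stay bonded to each other, and their formal charges are gone.

What is new in `COC(=O)[c:1]1[o:2][n:8][c:9](-c2cccc(C#N)c2)[c:3]1C(F)(F)F`? It has a five-membered ring made of C1, O2, N8, C9 and C3. In that ring C1 bears the ester group, C3 bears the trifluoromethyl group and C9 bears the benzene ring with its cyano group, which is drawn the same on both sides.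

Electronic energies in the gas phase, barriers from the separated molecules; both levels on geometries from B3LYP-D3(BJ)/def2-SVP. From B3LYP/def2-SVP to B3LYP-D3(BJ)/def2-SVP this step's barrier goes from 13.4 kcal/mol to 5.5 kcal/mol: by -7.9 kcal/mol. In its class, 111 steps computed alike, the same change comes to -6.8 kcal/mol in the median and to between -8.5 kcal/mol and -5.2 kcal/mol in eight of ten: this step lies inside that span. In eight of ten or more of these steps the class's median, added to the barrier at B3LYP/def2-SVP, gave the barrier at B3LYP-D3(BJ)/def2-SVP to within 1.7 kcal/mol: on a next step of the class computed alike allow for that much. For this step too the sum came within the allowance: 6.6 kcal/mol, 1.1 kcal/mol from its barrier at B3LYP-D3(BJ)/def2-SVP; without the median added the miss is 7.9 kcal/mol; this step is itself among the 111 steps counted.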